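`C/[CH:9]=[CH:6]\[CH:1]=[O:3].C1C[CH:2]=[CH:4]O1`

Six atoms, C9, C6, C1, O3, C4 and C2, make up the ring in which the bonds change at the saddle point of this step: `C/[CH:9]=[CH:6]\[CH:1]=[O:3].C1C[CH:2]=[CH:4]O1>>C[C@H:9]1[CH:6]=[CH:1][O:3][C@@H:4]2OCC[C@H:2]12`. As drawn, from left to right, this step is a hetero-Diels-Alder reaction of a heterodiene with an alkene.

Start with the drawing. `C/[CH:9]=[CH:6]\[CH:1]=[O:3]` offers a chain of four atoms, C9, C6, C1 and O3, with a methyl group on C9 and the aldehyde oxygen O3 at the other end. `[CH:2]1=[CH:4]OCC1` offers the two carbons of its double bond, C2 and C4, in a five-membered ring, and C4 is the carbon joined to the ring oxygen. The new bonds are C9-C2 and O3-C4. C6-C1 rises to a double bond, while C9-C6, C1-O3 and C2-C4 each drop to a single bond.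

This saddle point is endo. It and the minima on both sides were optimised at B3LYP-D3(BJ)/def2-SVP, and every other level named here is a single point on those structures. That leaves three plain questions for anyone planning around this step. How high is the barrier at each level? What reaction energy does each level give? And how far does each barrier stand from the one at the geometry's own level?

Here the level is B3LYP-D3(BJ)/def2-SVP in the gas phase, energies are told in electronic energy and a barrier is measured from the separated molecules, save where something else is named. On its own structures, the calculation arrives at a 14.4 kcal/mol barrier at B3LYP-D3(BJ)/def2-SVP in the gas phase, in electronic energy, above the separated molecules. The first single point comes out at a 23.1 kcal/mol barrier at B3LYP/def2-SVP//B3LYP-D3(BJ)/def2-SVP in the gas phase, in electronic energy, above the separated molecules. The second brings a 19.9 kcal/mol barrier at M06-2X/def2-TZVP//B3LYP-D3(BJ)/def2-SVP in the gas phase, in electronic energy, above the separated molecules. The third brings a 12.8 kcal/mol barrier at PBE0-D3(BJ)/def2-SVP//B3LYP-D3(BJ)/def2-SVP in the gas phase, in electronic energy, above the separated molecules.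

Now the whole step, from the two starting molecules to the bicyclic product. The geometry's own level puts it at a -33.9 kcal/mol reaction energy at B3LYP-D3(BJ)/def2-SVP in the gas phase, in electronic energy, between the separate, relaxed molecules of the two sides. The first single point has a -26.3 kcal/mol reaction energy at B3LYP/def2-SVP//B3LYP-D3(BJ)/def2-SVP in the gas phase, in electronic energy, between the separate, relaxed molecules of the two sides. The second has a -36.0 kcal/mol reaction energy at M06-2X/def2-TZVP//B3LYP-D3(BJ)/def2-SVP in the gas phase, in electronic energy, between the separate, relaxed molecules of the two sides. The third has a -42.6 kcal/mol reaction energy at PBE0-D3(BJ)/def2-SVP//B3LYP-D3(BJ)/def2-SVP in the gas phase, in electronic energy, between the separate, relaxed molecules of the two sides.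

Back to the barrier, and to the gaps between levels, taken in the same order. The first single point differs from the geometry's own level by the dispersion term. At B3LYP-D3(BJ)/def2-SVP, in electronic energy, the D3(BJ) dispersion term lowers the barrier, counted from the separated molecules, by 8.7 kcal/mol. The second single point comes next. Set against B3LYP-D3(BJ)/def2-SVP, M06-2X/def2-TZVP//B3LYP-D3(BJ)/def2-SVP raises the barrier, counted from the separated molecules, by 5.5 kcal/mol; both barriers are in electronic energy in the gas phase. That leaves the third. Set against B3LYP-D3(BJ)/def2-SVP, PBE0-D3(BJ)/def2-SVP//B3LYP-D3(BJ)/def2-SVP lowers the barrier, counted from the separated molecules, by 1.6 kcal/mol; both barriers are in electronic energy in the gas phase.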